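The forecaster thought this drawing should mean an easy step: `C(c1ccc(cc1)-[c:1]1[n:2][n:10][c:8](C)[n:5][n:4]1)(=O)N[C@H](C(O)=O)CCCN/C(S)=N\N.[CH:9]1[C@H]2CC[C@H](C2)[CH:3]=1>>C(CCN/C(=N\N)S)[C@H](NC(c1ccc([C@:1]23[N:2]=[N:10][C@:8]([N:5]=[N:4]3)(C)[C@@H:9]3[C@H]4CC[C@H](C4)[C@H:3]23)cc1)=O)C(=O)O`. This is a cycloaddition of an alkene to a tetrazine, as far as the bicycle that still holds nitrogen.

What can be read off the drawing? The substrate carries a six-membered ring of two carbons and four nitrogens. C8 bears a methyl group, and C1 bears an aryl group with an amide at its para position. The norbornene offers its double bond, C3-C9. Two bonds form, C1-C3 and C8-C9. In the product C3-C9 is drawn as a single bond, and N5-N4 and N2-N10 as double bonds.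

How high should the barrier be? The forecaster saw the structures, the bonds that change, the method and what was asked, and no number. It reasoned that the methyl group should slightly deactivate the ring. It reasoned that the aryl group should activate the ring mildly through its para amide carbonyl. The forecaster thought that this group should lose conjugation as C1 pyramidalized. The forecaster judged the norbornene to be well activated. It reasoned that a barrier in electronic energy should come out lower than a free energy barrier. The forecaster concluded with one figure for the barrier.

Which new bond should be the shorter at the transition state? The forecaster reasoned that any difference should come from the two substituents on the ring. It reasoned that attack at C8 should leave C1 planar and able to keep its conjugation. The forecaster thought that C8 should also be less hindered. The forecaster expected C8-C9 to be slightly shorter than C1-C3, and it guessed a length for each.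

Now the height of the barrier. Behind the energies and coordinates stands OrbMol v2, which is a neural network potential. The potential was built to copy ωB97M-V/def2-TZVPD. Geometries and energies both carry a correction from a small network taught on like steps at the potential's target DFT level. Barriers are counted from the separated molecules, as gas-phase electronic energy. For this step the calculation arrives at an activation barrier of 8.4 kcal/mol. The blind forecast of 9.0 kcal/mol for the barrier lay 0.6 kcal/mol too high. A single initial conformer stands behind the barrier.

What does the step release? The step as drawn comes with a -28.8 kcal/mol reaction energy between the separate, relaxed molecules of the two sides.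

What has happened to the bonds of the two molecules at the saddle point? Bond orders (Wiberg) and charges come from GFN2-xTB. The double bond of the norbornene appears with a bond order of 1.52 for C3-C9 in the transition state. Around C1 the ring shows a bond order of 1.21 for N4-C1 and a bond order of 1.25 for C1-N2. Around C8 it shows a bond order of 1.22 for C8-N5 and a bond order of 1.25 for C8-N10. Between the nitrogens stand a bond order of 1.56 for N5-N4 and a bond order of 1.51 for N2-N10. The two new bonds carry a bond order of 0.27 for C1-C3 and a bond order of 0.29 for C8-C9.

Has charge moved between the two molecules? The substrate has taken up electron density at the saddle point, and the norbornene has given up electron density at the transition state.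

How long are the two new bonds? The computed structures give C8-C9 at 1.55 Å in the path's last minimum and C1-C3 at 1.56 Å in the path's last minimum. Turning to the saddle point, the computed structure shows C8-C9 of length 2.15 Å at the transition state. The forecast of 2.21 Å for C8-C9 lay 0.06 Å too long. On the aryl side of the ring stands C1-C3 at 2.19 Å at the saddle point. The forecast of 2.29 Å for C1-C3 lay 0.10 Å too long.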